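On seeing `[CH2:9]=[CH:7][CH2:10][O:1][c:4]1[cH:2][cH:13][c:5](SC)[cH:6][cH:8]1` beside `[CH2:10]=[CH:7][CH2:9][C@H:2]1[CH:13]=[C:5](SC)[CH:6]=[CH:8][C:4]1=[O:1]`, the forecaster thought of a sigmatropic shift of the allyl group from the ether oxygen to a ring carbon. The drawn structures fix the outline. In the reactant O1 carries the allyl chain through C10, and C10 is joined to C7, which is joined to the terminal carbon C9. O1 sits on the ring carbon C4, and C2 is the neighbour of C4 in the ring. In the product the allyl chain hangs on C2 through C9, and O1 has become the oxygen of a ketone at C4. So O1-C10 breaks and C2-C9 forms, and the six atoms O1, C10, C7, C9, C2 and C4 make up the loop in which this happens. The methylthio group stands on C5, opposite C4 in the ring and one atom away from C2. The path treated here passes through the chair arrangement of the loop.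

The forecaster reasoned that the ring gives up its cyclic conjugation in the product, and it expected the climb to be that of a thermal rearrangement. It thought that C2 would be reluctant to pyramidalize, so that the breaking of the ether bond should run in front of the making of the carbon-carbon bond. The saddle point was therefore expected to show a stretched breaking bond, and the forming bond was expected to stand well away from its final length. The forecaster judged that the methylthio group would change the barrier only slightly, since it thought the group was not directly conjugated with C2. Weighing the two distances against each other, the forecaster concluded that the transition state would be central.

The geometry comes before the energy. The ether bond starts with O1-C10 measuring 1.42 Å at the reactant end of the path, and the new carbon-carbon bond ends with C2-C9 measuring 1.56 Å at the product end of the path. Between these two ends lies a saddle point with a single imaginary frequency of 365i cm-1. The optimised saddle point has C2-C9 measuring 2.23 Å at the transition state. For this forming bond, the forecast of 2.25 Å for C2-C9 came out 0.02 Å too long, which counts as a hit. The other end of the allyl chain shows O1-C10 measuring 2.14 Å. The forecast of 1.95 Å for O1-C10 came out 0.19 Å too short.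

How the two stretches share the motion across the saddle point is the next question: of the stretching of the two forming and breaking bonds in the imaginary mode, C2-C9 makes up 51%, and of the stretching of the two forming and breaking bonds in the imaginary mode, O1-C10 makes up 49%.

Lengths alone do not say how much bonding is left, and for that the electronic structure is needed; the bond orders are of Wiberg's kind, in the IAO basis and the charges are IAO charges, at B3LYP-D3(BJ)/def2-SVP. The loop carries a C2-C9 bond order of 0.35 at the transition state and an O1-C10 bond order of 0.29. Set against the whole change of each bond, C2-C9 has made 38% of its change in bond order, while O1-C10 has made 70% of its change in bond order. The bonds that are only reordered stand in between their drawn forms, with a C4-O1 bond order of 1.46 and a C10-C7 bond order of 1.51; over the whole step these two become double bonds, while C7-C9 and the ring bond C2-C4 drop to single bonds. The mean of the two reacting bonds locates the saddle point on the path: on average the two forming and breaking bonds stand at 54% of their change in bond order. On the position of the saddle point, the blind forecast that the transition state would be central holds: the transition state is central.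

The height of the saddle point remains. As a convention, what follows is enthalpy at ωB97M-V/def2-TZVP on geometries from B3LYP-D3(BJ)/def2-SVP in the gas phase wherever nothing else is named, with each barrier counted from the reactant at its lowest located minimum. The product side lies at an 8.3 kcal/mol reaction energy in enthalpy between the separate, relaxed molecules of the two sides at ωB97M-V/def2-TZVP//B3LYP-D3(BJ)/def2-SVP in the gas phase. The choice of functional matters for the climb, as one alternative gives a 29.2 kcal/mol barrier in enthalpy above the reactant at its lowest located minimum at B3LYP-D3(BJ)/def2-TZVP//B3LYP-D3(BJ)/def2-SVP in the gas phase. The reference calculation yields a 37.6 kcal/mol barrier in enthalpy above the reactant at its lowest located minimum at ωB97M-V/def2-TZVP//B3LYP-D3(BJ)/def2-SVP in the gas phase. Against that value, the blind forecast of 32.0 kcal/mol for the barrier in enthalpy above the reactant at its lowest located minimum at ωB97M-V/def2-TZVP//B3LYP-D3(BJ)/def2-SVP in the gas phase came out 5.6 kcal/mol too low.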